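`C1CC([CH2:4]/[CH:5]=[CH:7]\[CH:6]=[CH:9]/[CH:8]=[CH2:1])C1>>C1CC(/[CH:4]=[CH:5]/[CH:7]=[CH:6]\[CH:9]=[CH:8]/[CH3:1])C1`

`c1ccc(C[CH2:4]/[CH:5]=[CH:7]\[CH:6]=[CH:9]/[CH:8]=[CH2:1])cc1>>c1ccc(C/[CH:4]=[CH:5]/[CH:7]=[CH:6]\[CH:9]=[CH:8]/[CH3:1])cc1`

The pair shown is made of two reactions of a single class: from left to right as drawn, a [1,7]-sigmatropic hydrogen shift each time.

Both reactions share one labelled chain of seven carbons, joined in the order C4, C5, C7, C6, C9, C8, C1, and one named hydrogen, H4. Each side of each reaction is one molecule with three double bonds along that chain. On the left-hand side, C4 is a saturated carbon that carries H4, and C1 is a terminal methylene carbon. On the right-hand side, C1 is the carbon of a methyl end that carries the former H4, and C4 is a doubly bonded carbon. The H4-C1 bond is new on the right-hand side, and the H4-C4 bond is gone. C4-C5, C7-C6 and C9-C8 rise to double bonds; C5-C7, C6-C9 and C8-C1 drop to single bonds. The one group changed from member to member is the substituent on C4, an atom whose bonds change, and it stands there on both sides of the reaction. In the cyclobutyl member, a ring carbon of the cyclobutyl group is bonded directly to C4. In the benzyl member, the methylene carbon of the benzyl group is bonded to C4 and carries the phenyl ring.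

The same structures, optimised at B3LYP-D3(BJ)/def2-SVP, are used for both kinds of energy, and the harmonic frequencies come from that level; neither the level nor the medium changes: each number is a reaction energy at B3LYP-D3(BJ)/def2-SVP in the gas phase; right-hand side less left-hand side, taken between the reactant and the product, each at its lowest located minimum: that is either member's reaction energy; a difference of 1.0 kcal/mol or less is too close to call; above that, the lower reaction energy is the more negative or less positive one; in the free energies the temperature is 298.15 K and each molecule is an ideal gas at 1 atm.

In electronic energy the cyclobutyl member shows a reaction energy of -3.4 kcal/mol, the benzyl member one of -1.9 kcal/mol; the difference comes to 1.5 kcal/mol, and the lower value belongs to the cyclobutyl member.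

The cyclobutyl member has a reaction energy of -4.0 kcal/mol in free energy, the benzyl member one of -3.5 kcal/mol; with a difference of 0.5 kcal/mol no lower member is named.

Subtracting the cyclobutyl member's reaction energy from the benzyl member's gives the energy of a formal exchange: the benzyl member's reaction forwards, the cyclobutyl member's backwards.

The cyclobutyl member's reaction energy shifts by -0.6 kcal/mol between electronic energy and free energy; the benzyl member's shifts by -1.6 kcal/mol; that takes the difference from +1.5 kcal/mol to +0.5 kcal/mol: a change of 1.0 kcal/mol.

The count for this class covers 140 pairs built from 63 reactions: one reaction energy shifts by 0.3 kcal/mol and a pair's difference by 0.5 kcal/mol (median sizes); in eight pairs out of ten the difference changes by 0.8 kcal/mol at most; a lower member is named in electronic energy in 90 pairs; in free energy that member stays lower in 80, gives way in none, and the call is too close in 10; this pair was itself counted.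

If the pair is a new one of this class, estimate the difference in free energy by the one in electronic energy; eight times out of ten the two lie within 0.8 kcal/mol; the ranking is kept in 80 of 90 ranked pairs; for a single reaction energy the median shift, 0.3 kcal/mol, is not above the 0.5 kcal/mol by which a difference changes; the counts compare one setting with the other and give no verdict on the harmonic treatment.

Carried over unchanged, this pair's difference would be off by 1.0 kcal/mol, outside the 0.8 kcal/mol allowed; and a ranking is possible in electronic energy (the cyclobutyl member lower) but not in free energy.

How often such an estimate holds was counted on some computed cases of the class; for further cases it may hold less often.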